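`C[Si](C)(C)[N:8]=[N+:7]=[N-:2].Br[C:3]#[CH:1]>>C[Si](C)(C)[n:8]1[n:7][n:2][c:3](Br)[cH:1]1`

`C[Si](C)(C)[N:8]=[N+:7]=[N-:2].CC[C:3]#[CH:1]>>CC[c:3]1[n:2][n:7][n:8]([Si](C)(C)C)[cH:1]1`

Taken from left to right as drawn, the one reaction is a 1,3-dipolar cycloaddition of an azide to an alkyne and so is the other.

One group separates these two reactions: the bromo member has a bromine on C3, and the ethyl member has an ethyl group there, bound through its methylene carbon. Two molecules stand on the left-hand side of each reaction. One is the azide in both, with a trimethylsilyl group on N8, its chain running N8, N7, N2, and formal charges drawn on N7 and N2. The other is a terminal alkyne, with hydrogen on C1 and the varied group on C3. The right-hand side holds one molecule, a ring of five atoms, three nitrogens and two carbons, with no formal charges drawn. Two new bonds appear in both members: N8-C1 forms and N2-C3 forms. No bonded pair of atoms comes apart, but the azide's drawn double bonds and the alkyne's triple bond are gone, and N8-N7, N7-N2 and C1-C3 are now ring bonds. The varied group sits directly on an atom whose bonds change. On the left, C3 is an alkyne carbon. On the right, it is a ring carbon bonded to N2 and C1, and it still carries the bromine or the ethyl group.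

Which member has the lower, that is the more negative, reaction energy is said only for differences above 1.0 kcal/mol; either member's reaction energy is a difference between the separate, relaxed molecules of the two sides: right-hand side less left-hand side; only the level changes; the reaction energies stay electronic and in the gas phase; the structures of reactants and products were optimised once, at B3LYP-D3(BJ)/def2-SVP, and both levels use them.

Taken at B3LYP/def2-SVP, the reaction energy is -65.0 kcal/mol in the bromo member's case and -60.7 kcal/mol in the ethyl member's, so that the bromo member lies 4.3 kcal/mol lower.

The bromo member has a reaction energy of -70.9 kcal/mol at B3LYP-D3(BJ)/def2-SVP, the ethyl member one of -66.8 kcal/mol; the difference comes to 4.1 kcal/mol, and the lower value belongs to the bromo member.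

The difference, the ethyl member's reaction energy less the bromo member's, is itself a reaction energy: that of a formal exchange, the ethyl member's reaction run forwards and the bromo member's run backwards.

As the level changes, the bromo member's reaction energy shifts by -5.9 kcal/mol, the ethyl member's by -6.1 kcal/mol; the difference reads +4.3 kcal/mol at B3LYP/def2-SVP and +4.1 kcal/mol at B3LYP-D3(BJ)/def2-SVP and so changes by 0.2 kcal/mol.

In this class, where 420 pairs of 327 reactions are counted, signs aside, the median is 6.4 kcal/mol for a reaction energy's shift and 0.5 kcal/mol for a difference's change, and 1.0 kcal/mol bounds the change in eight pairs out of ten; ranking is possible at B3LYP/def2-SVP for 267 pairs: at B3LYP-D3(BJ)/def2-SVP the ranking comes out the same in 229, opposite in 3, too close to call in 35; this pair was itself counted.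

Given a further pair from this class, carry the difference at B3LYP/def2-SVP over unchanged; eight times out of ten the difference at B3LYP-D3(BJ)/def2-SVP lies within 1.0 kcal/mol of that; of the 267 ranked pairs the ranking survives in 229; for a single reaction energy the median shift is 6.4 kcal/mol, two times the difference's 0.5 kcal/mol or more; the counts compare one setting with the other and give no verdict on either level.

For this pair the rule is off by 0.2 kcal/mol, a miss within the 1.0 kcal/mol that covers eight pairs in ten; at B3LYP/def2-SVP as at B3LYP-D3(BJ)/def2-SVP, the lower reaction energy belongs to the bromo member.

How often such an estimate holds was counted on some computed cases of the class; for further cases it may hold less often.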